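How high is the barrier for this ring to lose carbon dioxide, and how much does the number depend on the level of theory?

Let us start with the bonds, because they tell us what the saddle point has to accomplish. The reactant is `O=[C:3]1[CH2:8][CH:7]=[C:1](c2ccco2)[CH2:2][O:6]1`, and its ring has six atoms: C3, C8, C7, C1, C2 and O6. Two of the ring bonds have to break, C8-C3 and C2-O6. No pair of atoms that stood apart in the reactant ends up bonded. Everything else is a change of bond order. O6-C3 rises to a double bond, and C3 leaves with its two oxygens as `O=C=O`. C8-C7 rises to a double bond, C1-C2 rises to a double bond, and C7-C1 drops to a single bond. The four carbons C2, C1, C7 and C8 remain as `[CH2:8]=[CH:7][C:1](=[CH2:2])c1ccco1`, with the furan ring still attached at C1.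

As drawn, from left to right, this step is a retro-hetero-Diels-Alder loss of carbon dioxide from a 3,6-dihydro-2-pyranone to a diene.

The saddle point and the minima on both sides were optimised at B3LYP-D3(BJ)/def2-SVP. Each of the other two levels is a single point on those geometries. That leaves two questions for this one saddle point. How far does each of the other levels shift the barrier? And what is the barrier at each level?

Barriers are counted from the reactant at its lowest located minimum; unless something else is named they are given in electronic energy, in the gas phase, at B3LYP-D3(BJ)/def2-SVP. Take the shifts one at a time. Going from B3LYP-D3(BJ)/def2-SVP to ωB97M-V/def2-TZVP//B3LYP-D3(BJ)/def2-SVP, in electronic energy in the gas phase, raises the barrier, counted from the reactant at its lowest located minimum, by 5.2 kcal/mol. Now for the remaining level. Going from B3LYP-D3(BJ)/def2-SVP to ωB97X-D/6-311+G(d,p)//B3LYP-D3(BJ)/def2-SVP, in electronic energy in the gas phase, raises the barrier, counted from the reactant at its lowest located minimum, by 3.3 kcal/mol.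

With the shifts in hand, we can turn to the barriers themselves. Keeping the structures of the saddle point and of the minima on both sides as B3LYP-D3(BJ)/def2-SVP gave them, the barrier in electronic energy above the reactant at its lowest located minimum in the gas phase is 42.2 kcal/mol at B3LYP-D3(BJ)/def2-SVP, 47.5 kcal/mol at ωB97M-V/def2-TZVP and 45.5 kcal/mol at ωB97X-D/6-311+G(d,p).

You will also want the energy between the two sides of the equation, which compares the reactant with carbon dioxide and the diene as separate molecules. The calculation gives a 5.1 kcal/mol reaction energy in electronic energy between the separate, relaxed molecules of the two sides at B3LYP-D3(BJ)/def2-SVP in the gas phase. The next single point brings a 4.1 kcal/mol reaction energy in electronic energy between the separate, relaxed molecules of the two sides at ωB97M-V/def2-TZVP//B3LYP-D3(BJ)/def2-SVP in the gas phase. The last one comes to a 3.0 kcal/mol reaction energy in electronic energy between the separate, relaxed molecules of the two sides at ωB97X-D/6-311+G(d,p)//B3LYP-D3(BJ)/def2-SVP in the gas phase.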